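A: The problem as it is set. Given the step `C=[C:2]=[C:8](N)[CH:5](C)[CH:6]=O>>C=[C:2]([CH:6]=O)/[C:8](N)=[CH:5]\C`, how high is the barrier, and which of the two bonds at the migrating carbon, C6-C5 or C2-C6, is further along at the transition state? The convention for the answer: unless something else is named, an energy here is an electronic energy at B3LYP-D3/TZVP in the gas phase, and a barrier is counted from the reactant as the data set optimised it on its own. The RGD1 data set reports no path followed from this saddle point at a DFT level; it assigned the saddle point to this reaction with a trained classifier; the energies, at B3LYP-D3/TZVP, are the set's own, and the bond orders and charges are ours, at B3LYP-D3(BJ)/def2-SVP on the set's geometries. The data set lists this step in the opposite direction: the side told here as the reactant is the one that it lists as the product, and the barrier told here is counted from the data set's own energies of the saddle point and of that side.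

B: Begin with the drawn structures. What is bonded to what?

A: In the reactant the formyl carbon C6 sits on C5, which also carries a methyl group. C5 is bonded to C8, the carbon with the amino group, and C8 is double-bonded to C2, the middle carbon of the allene. In the product C6 sits on C2. So C6-C5 breaks and C2-C6 forms. C8-C2 drops to a single bond, and C8-C5 rises to a double bond.

B: Then the reacting atoms are C2, C8, C5 and C6.

A: Yes, a ring of four atoms at the saddle point, with the formyl carbon bridging the two outer carbons of the three-carbon frame.

B: What would one say about the height of the barrier with the structures alone in hand?

A: A forecaster who saw only the structures expected a formyl shift over three carbons to be geometrically awkward and therefore costly. It reasoned that the amino group could stabilise charge building up as the old bond loosens. It also reasoned that losing the cumulated double bonds and gaining a conjugated product should make the step release energy, and that this should pull the barrier down.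

B: And the calculation?

A: For this case the calculation gives a barrier of 40.8 kcal/mol in electronic energy at B3LYP-D3/TZVP in the gas phase (above the reactant as the data set optimised it on its own). On the barrier: the blind forecast of 37.0 kcal/mol for the barrier in electronic energy at B3LYP-D3/TZVP in the gas phase (above the reactant as the data set optimised it on its own) lies 3.8 kcal/mol under the calculated value.

B: What of the balance between the two sides?

A: The calculation gives a reaction energy in electronic energy at B3LYP-D3/TZVP in the gas phase (between the molecules of the two sides, each as the data set optimised it on its own) that comes to -15.1 kcal/mol. For the way back it gives a 55.9 kcal/mol reverse barrier in electronic energy at B3LYP-D3/TZVP in the gas phase (above the product as the data set optimised it on its own).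

B: Now the geometry of the four-atom ring. What distances would one pencil in?

A: The forecaster expected the breaking bond to be stretched beyond a normal single bond. It thought the forming bond should be slightly the shorter of the two, because it mistakenly expected the energy release to push the saddle point toward the product, whereas by Hammond's postulate a release of energy shifts it toward the reactant.

B: What does the saddle point show?

A: It shows lengths of 1.74 Å for C6-C5 and 1.73 Å for C2-C6 at the transition state. On the breaking bond: the forecast of 2.10 Å for C6-C5 is 0.36 Å longer than the calculated value. On the forming bond: the forecast of 2.05 Å for C2-C6 is 0.32 Å longer than the calculated value.

B: Lengths alone do not say how far each bond has changed. Which measure do you use?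

A: Bond orders; by bond order is meant the Wiberg bond order in the IAO basis, by charge the IAO charge, at B3LYP-D3(BJ)/def2-SVP on the data set's geometries. The saddle point has a bond order of 0.70 for C6-C5 at the transition state and a bond order of 0.68 for C2-C6. The frame has a bond order of 1.18 for C8-C2 and a bond order of 1.08 for C8-C5.

B: As shares of each bond's own change?

A: On the two bonds at C6: C6-C5 has made 27% of its change in bond order, and C2-C6 has made 66% of its change in bond order. In the calculation, at the transition state, C6-C5 is less advanced than C2-C6.

B: And where does the saddle point stand as a whole?

A: Here on average the two forming and breaking bonds stand at 46% of their change in bond order at the transition state, and this is a central transition state.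

B: Does the migrating carbon carry charge there?

A: The calculation gives a charge of 0.20 e on C6 at the transition state, beside a charge of -0.09 e on C2 and a charge of -0.20 e on C5.

B: That covers both questions.

A: The answer: a barrier of 40.8 kcal/mol in electronic energy at B3LYP-D3/TZVP in the gas phase (above the reactant as the data set optimised it on its own); C2-C6 further along than C6-C5 at the transition state.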